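`[O:1]=[C:4]([N:3]([C@@H:8]([C@@H:6](C)CC)[C:9](N1[C@H](CCC1)C(N1C(=O)C=C(OC)[C@@H]1C(C)C)=O)=[O:7])[CH3:5])[C@H:2]1NCCC1`

The bond C4-N3 is the part that moves in this molecule: `[O:1]=[C:4]([N:3]([C@@H:8]([C@@H:6](C)CC)[C:9](N1[C@H](CCC1)C(N1C(=O)C=C(OC)[C@@H]1C(C)C)=O)=[O:7])[CH3:5])[C@H:2]1NCCC1`. The step is a turn about the bond from carbon to nitrogen in a tertiary amide. On the carbonyl side of the axis, C4 carries O1 and C2, and C2 is a ring carbon of a pyrrolidine whose ring nitrogen bears a hydrogen. On the nitrogen side, N3 carries the methyl group C5 and the ring-free carbon C8. C8 in turn bears C6, a carbon with a methyl and an ethyl group, and the carbonyl carbon C9 with its oxygen O7. Beyond C9 the chain runs through the ring nitrogen of another pyrrolidine, then through that ring's carbonyl group to the nitrogen of an unsaturated lactam ring, which holds a methoxy group and an isopropyl group. Coordinates and energies were computed with OrbMol v2, which is a neural network potential.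

The drawing leaves several matters open. Which substituent of N3 lies on the side of O1, and does that place change hands? Where do C8 and C5 stand halfway through the turn? Does C4-N3 stretch when the carbonyl group leaves the plane of the nitrogen substituents, and does C4-O1 respond? Does N3 keep its geometry? Does the neighbouring C8-C9 stay still? How much energy does the turn cost?

The side of O1 is held by C8 in the starting form and by C5 in the final form. The torsions about the axis trace the course of the turn. The torsion O1-C4-N3-C8 goes from about 5° in the starting form to 97° at the top of the barrier and to about 170° in the final form. The torsion O1-C4-N3-C5 moves from about 180° through -110° at the top of the barrier to about 0°. At the top of the barrier C8 and C5 straddle the carbonyl plane and lean away from O1. The bonds at C4 come next. In the starting form C4-N3 is 1.36 Å, at the top of the barrier 1.43 Å, in the final form 1.36 Å. C4-O1 is 1.23 Å in the starting form, 1.21 Å at the top of the barrier and 1.23 Å in the final form. C4-C2 goes from 1.53 Å through 1.53 Å at the top of the barrier to 1.52 Å. The bond angles give the geometry at the nitrogen. In the starting form the total of the bond angles around N3 is 360°, at the top of the barrier about 355°, in the final form 360°. The potential aims to copy ωB97M-V with def2-TZVPD. The turn also reaches beyond the axis. C8-C9 turns as well on the way. At the top of the barrier the torsion C6-C8-C9-O7 comes to -27°; it is about 15° in the starting form and about 10° in the final form.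

Numbers mean gas-phase electronic energy, counted from the starting minimum. The turn passes over a barrier of 26.2 kcal/mol. The path was followed from a single initial conformer. The step ends 2.0 kcal/mol above its start. The profile gives 24.2 kcal/mol for the reverse step. Just one of the two ways over the top was followed.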